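`N#CC[C:6]#[N+:1][N-:9][C:3]1=[C:7]([CH3:5])CCCC1`

Two bonds to hydrogen are at stake, H5-C6 to be made and H5-C5 to be broken, in the reaction as drawn: `N#CC[C:6]#[N+:1][N-:9][C:3]1=[C:7]([CH3:5])CCCC1>>N#CC/[CH:6]=[N:1]/[N:9]=[C:3]1/CCCC[C:7]1=[CH2:5]`. As drawn, from left to right, this step is a [1,6] shift of hydrogen from a methyl group, cis to the dipole on the far carbon of the vinyl group, to the nitrile carbon of an N-vinyl nitrile imine, giving an azine. This shift is one of two rival steps of this nitrile imine, and this calculation does not show it to beat the other, ring closure to a 4H-pyrazole. In the reactant, C6 is the nitrile imine carbon: it carries a cyanomethyl group and a triple bond to the formally positive N1, and N1 is joined to the formally negative N9. N9 stands on C3, a carbon of a six-membered carbocycle, and C3 is doubly bonded to the neighbouring ring carbon C7, which bears the methyl group C5. H5 is one of the three hydrogens on C5. It passes from C5 to C6. In the product, C6 bears one hydrogen, the cyanomethyl group and a double bond to N1, and the molecule carries no formal charges. C5-C7 rises to a double bond, which leaves C5 a methylene end outside the ring. C7-C3 drops to a single bond. C3-N9 rises to a double bond, and the two carbon-nitrogen double bonds of the azine are joined through N9-N1. The level is B3LYP-D3(BJ)/def2-SVP throughout, and the kind of energy is electronic; a barrier is counted from the reactant at its lowest located minimum; every structure stays as optimised in the gas phase; a solvent model changes the energy alone. The barrier of this step is 25.4 kcal/mol in the gas phase, 25.2 kcal/mol in a conductor-like polarizable continuum model of toluene: the change of medium shifts the barrier by -0.2 kcal/mol. Among the steps counted for the class, 99 in all, this change of medium moves the barrier by -0.3 kcal/mol in the median; -0.5 kcal/mol to -0.1 kcal/mol covers eight of ten steps; this step, itself counted, lies within that span. Where a further step of this class comes in, the class's rule gives that step's barrier in the conductor-like model of toluene as the one in the gas phase less 0.3 kcal/mol; the margin on that is 0.2 kcal/mol, the farthest that the span runs from its median; that margin is on the change of medium alone; with 0.2 kcal/mol of margin on 0.3 kcal/mol, eight cases of ten share the sign of the shift, while its size runs from -0.5 kcal/mol to -0.1 kcal/mol: which way is settled, how far is not. This step's barrier by the rule is 25.4 kcal/mol less 0.3 kcal/mol, which is 25.1 kcal/mol; in the conductor-like model of toluene the calculation finds 25.2 kcal/mol; the gap, 0.1 kcal/mol, lies inside the margin; the barrier in the gas phase, left as it is, lies 0.2 kcal/mol from the value computed in the conductor-like model of toluene.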